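`N[C:2](=[O:7])/[CH:3]=[CH:8]/N`

What has to happen to C8-O7, C3-C8, C2-C3 and C2-O7 in `N[C:2](=[O:7])/[CH:3]=[CH:8]/N>>N[C:2]1=[CH:3][C@@H:8](N)[O:7]1`? The bonds that change in this step: a carbon-oxygen bond forms, a carbon-carbon single bond becomes a double bond, a carbon-carbon double bond becomes a single bond and a carbon-oxygen double bond becomes a single bond; the members of its class, steps that start from one molecule, drawn from a public data set and recomputed here, share this pattern. Of a structure only the changing bonds, and which of them have an atom in common, decide on membership; 8 non-hydrogen atoms is the largest member's size.

What is the starting molecule? It is an open-chain unsaturated amide. C2 is the amide carbon: it bears an amino group, holds O7 by a double bond and is joined to C3 by a single bond. C3 bears one hydrogen and is double-bonded to C8. C8 bears one hydrogen and a second amino group, and that amino group is drawn trans to C2 across the C3-C8 double bond.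

Which atoms are joined, and what happens to the bonds between them? O7 and C8 stand at the two ends of the chain O7, C2, C3, C8, and C8-O7 forms between them. C3-C8 drops to a single bond, C2-C3 rises to a double bond, and C2-O7 drops to a single bond. At the saddle point the reacting atoms form a ring of four atoms.

What is new in the product? The new bond closes an oxete, a ring of four atoms with one oxygen. C2 now bears its amino group as a ring carbon of the double bond, and the amide group is gone. C8 is now a saturated stereocentre, bearing hydrogen, an amino group, O7 and C3.

In this class one molecule passes through the saddle point; level, geometries and harmonic frequencies: B3LYP-D3(BJ)/def2-SVP, gas phase; both barriers count from the minimum at the reactant end of the path. Vibrations keep half a quantum each even at absolute zero: the zero-point energy; its change on the way to the saddle point goes into the barrier. -0.2 kcal/mol: that is the correction of this step, whose barrier is 44.2 kcal/mol in electronic energy and 44.0 kcal/mol with zero-point energy. Four in five of 108 counted steps of the class show a correction from -1.6 kcal/mol to -0.3 kcal/mol, median -0.9 kcal/mol; this step's correction lies over that range. With only the electronic barrier of a further step in hand: take off 0.9 kcal/mol, keep 0.7 kcal/mol as margin; at least four of five counted steps lay inside. The rule's answer for this step is 43.3 kcal/mol, the calculated barrier 44.0 kcal/mol; they part by 0.7 kcal/mol: inside the margin; the margin is the greater distance from the median to an end of the range, so a step past the end nearer the median may still fall inside it.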